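On the left of `O=[C:8](O)[CH3:1].C/[CH:6]=[C:7](/C)N>>C[CH:6]([C@@:7](C)(N)[C:8](=O)O)[CH3:1]`, C8 carries a carbonyl oxygen and a hydroxyl group and is bonded to the methyl carbon C1, while in the other partner C7 carries an amino group and a methyl group and is double-bonded to C6, which bears a methyl group of its own. Two bonds form, C1-C6 and C8-C7. C1-C8 breaks, and C7-C6 drops to a single bond. The reacting atoms make up a ring of four atoms at the transition state.

The forecaster reasoned that two carbon fragments had to relocate in a four-centre addition of a sigma bond across a pi bond, and it inferred the height of the barrier from that alone. The amino group on C7 was thought to push electron density onto C6, so C6 should reach toward C1 and C1-C8 should lengthen. C1-C6 would then change first, and C8-C7 would change only once the methyl group had largely moved. The forecaster pictured two stages on the path: methyl transfer, then capture of the carboxyl carbon at C7. Bond breaking should come before any stabilising new bonding, and the transition state should therefore lie late.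

For what follows, unless something else is named, an energy here is an electronic energy at B3LYP-D3(BJ)/def2-SVP in the gas phase, and a barrier is counted from the complex of the two partners. Likewise, by bond order is meant the Wiberg bond order in the IAO basis, by charge the IAO charge. The bonds to look at are C1-C6, C8-C7 and C1-C8, and at 26% of the stretch of the path in which the bonds change the electronic energy at B3LYP-D3(BJ)/def2-SVP in the gas phase is 71.9 kcal/mol above the complex of the two partners, with C1-C6 at 2.41 Å (bond order 0.02), C8-C7 at 1.89 Å (0.36), C1-C8 at 1.58 Å (0.94). The forecast that bond breaking would come first does not hold: C8-C7 is already partly formed while C1-C8 is nearly intact.

Where does the transition state lie? The transition state lies at 50% of the stretch of the path in which the bonds change. On the character of this saddle point, the blind forecast that the transition state would be late does not hold: judged by how far the bond changes have come at the transition state, 46% on average (under 40% early, over 60% late), the transition state is central; the per cent of the stretch says where it lies on the way, which is another measure. The calculation gives a barrier of 95.3 kcal/mol in electronic energy above the complex of the two partners at ωB97M-V/def2-TZVP//B3LYP-D3(BJ)/def2-SVP in the gas phase. Beside it stands a barrier of 96.4 kcal/mol in electronic energy above the complex of the two partners at B3LYP-D3(BJ)/def2-SVP in the gas phase. The blind forecast of 74.0 kcal/mol for the barrier in electronic energy above the complex of the two partners at B3LYP-D3(BJ)/def2-SVP in the gas phase came out 22.4 kcal/mol too low.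

Do the bonds change together or one after the other? Along the path C8-C7 changes before C1-C8. Bond by bond, C8-C7 is half changed at 33% of the stretch of the path in which the bonds change, and C1-C6 is half changed at 62% of that stretch. The blind forecast that C1-C6 would change before C8-C7 along the path does not hold: along the path C1-C6 lags behind C8-C7. As to the shape of the path, the forecast that the path would run in two stages does not hold: the path has a single stage.

With the same three bonds in view, at 96% of the stretch of the path in which the bonds change the electronic energy at B3LYP-D3(BJ)/def2-SVP in the gas phase is 42.3 kcal/mol above the complex of the two partners, with C1-C6 at 1.93 Å (bond order 0.90), C8-C7 at 1.51 Å (0.91), C1-C8 at 2.30 Å (0.05). At 96% of that stretch the path is not yet at its end: the energy there lies 51.2 kcal/mol above the minimum at the product end of the path. The step has a reaction energy in electronic energy between the minima at the two ends of the path at B3LYP-D3(BJ)/def2-SVP in the gas phase that comes to -8.9 kcal/mol.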